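What can be read off the drawing before any number is asked for? The reactant `CCC#[C:7][C:3]#[N:2]` is a straight chain: an ethyl group sits on one end of an alkyne, and the other alkyne carbon, C7, carries a cyano group through its carbon C3, with N2 at the tip. The product `CCC#[C:7][N+:2]#[C-:3]` keeps the ethyl group and the alkyne as they were, but the cyano unit is turned round. N2 now holds a formal positive charge and is bonded to C7, and C3 is the terminal atom with a formal negative charge. Two bonds have to change as drawn: C7-N2 forms and C7-C3 breaks. The three reacting atoms can only do this through a ring of three atoms.

What would one guess from that alone? The forecaster pictured C7 sitting side-on to the cyano unit, bonded partly to each of its ends. It reasoned that the cyano unit is a stiff rod, so that the old bond would have to stretch before the new one could form to any extent. On the position of the saddle point the forecaster argued that the product should be the less stable isomer, so that the transition state should resemble it. The forecaster expected a demanding climb for a shift of this kind on carbon, and it thought that the alkyne could ease it only somewhat. It expected a single pass over one saddle point with no intermediate.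

Before any of this can be tested, it has to be clear what the figures mean. On the energies, the level is B3LYP-D3(BJ)/def2-SVP in the gas phase and the energies are given in electronic energy, unless something else is named; a barrier is counted from the minimum at the reactant end of the path. On the bonding, the charges are IAO charges and the bond orders are of Wiberg's kind, in the IAO basis.

The top of the path is the place to look at the triangle, with both contacts of C7 side by side: at 30% of the stretch of the path in which the bonds change the electronic energy at B3LYP-D3(BJ)/def2-SVP in the gas phase is 67.5 kcal/mol above the minimum at the reactant end of the path, with C7-N2 at 1.72 Å (bond order 0.46), C7-C3 at 1.49 Å (0.88). How high is that as a barrier? The calculation gives a barrier of 67.5 kcal/mol in electronic energy above the minimum at the reactant end of the path at B3LYP-D3(BJ)/def2-SVP in the gas phase. A second treatment on the same geometry gives a barrier of 63.6 kcal/mol in electronic energy above the minimum at the reactant end of the path at ωB97M-V/def2-TZVP//B3LYP-D3(BJ)/def2-SVP in the gas phase. On the height, the blind forecast of 64.0 kcal/mol for the barrier in electronic energy above the minimum at the reactant end of the path at B3LYP-D3(BJ)/def2-SVP in the gas phase came out 3.5 kcal/mol too low.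

Where along the bond changes does this saddle point stand? On that question, the blind forecast that the transition state would be late does not hold: judged by how far the bond changes have come, the transition state is early.

Next comes the far end of the stretch, where the thing to check is what remains between C7 and C3 and what N2 has taken over: at 98% of the stretch of the path in which the bonds change the electronic energy at B3LYP-D3(BJ)/def2-SVP in the gas phase is 50.0 kcal/mol above the minimum at the reactant end of the path, with C7-N2 at 1.36 Å (bond order 1.09), C7-C3 at 2.17 Å (0.06).

Do the two bonds change one after the other? Each has a mark that can be placed on the path. For the new bond, C7-N2 is half changed at 38% of the stretch of the path in which the bonds change; for the old one, C7-C3 is half changed at 51% of that stretch. On the sequence, the blind forecast that C7-C3 would change before C7-N2 along the path has the numbers leaning against it: they put C7-N2 ahead, though not by enough on every measure for a firm call.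

Is there any resting place on the way? On the shape of the path, the forecast that the path would run in one stage holds: the path runs in one stage.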